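What did the forecaster have to go on? I start there. It had the two drawn molecules, the list of bonds that change, the method and the question. It had no energy, no length and no bond order from any calculation.

I read the same structures myself. Partner A is `C[CH:9](O)[OH:8]`, which bears H9, H8, O8 and C9, and partner B is `[H]/[N:6]=[N:3]/[H]`, which bears N3 and N6. The whole step is `C[CH:9](O)[OH:8].[H]/[N:6]=[N:3]/[H]>>C[C:9](O)=[O:8].[NH2:6][NH2:3]`. C9 carries a methyl group, two hydroxyl groups and H9. One of those hydroxyl groups is O8 with H8. The other molecule is two nitrogens joined by a double bond, each with one hydrogen. H9 moves over and H9-N3 forms. H8 moves over and H8-N6 forms. On the other side C9-H9 breaks and O8-H8 breaks. C9-O8 rises to a double bond. N3-N6 drops to a single bond. The products are `C[C:9](=[O:8])O` and `[NH2:6][NH2:3]`. The reacting atoms C9, H9, N3, N6, H8 and O8 close a ring of six atoms at the saddle point.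

Now the forecaster's reasoning. The forecaster reasoned that the loss of the nitrogen-nitrogen double bond and the collapse to the acid should release energy. It expected the trans shape of the nitrogen partner to force a twist of the ring, which should cost energy. The forecaster thought that stretching a carbon-hydrogen bond would cost more on top. The methyl group should help only slightly, in the forecaster's view. The forecaster concluded that these costs would set the height of the barrier. On the lengths, the forecaster argued that the hydroxyl hydrogen should be the more mobile of the two. It therefore expected H8 to sit already close to N6, and it expected C9-H9 to be clearly stretched. On the place of the saddle point, the forecaster reasoned that the energy release would pull it toward the reactants, while the carbon-hydrogen cleavage would demand real progress. The forecaster judged that the two pulls would leave it in the middle of the path.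

I go to the geometry. I take the carbon-hydrogen bond as my starting question. The optimised path has a C9-H9 distance of 1.11 Å at the reactant end of the path, and the saddle point has a C9-H9 distance of 1.28 Å at the transition state. For this bond, the forecast of 1.35 Å for C9-H9 came out 0.07 Å too long, which counts as a hit. Next I ask where H8 stands. It starts with an O8-H8 distance of 0.98 Å at the reactant end of the path. In the saddle-point structure I find an O8-H8 distance of 1.21 Å at the transition state and an H8-N6 distance of 1.27 Å. The forecast of 1.30 Å for H8-N6 came out 0.03 Å too long, which counts as a hit. The remaining contact shows an H9-N3 distance of 1.41 Å.

How high is the climb? I fix the convention now: the level is ωB97M-V/def2-TZVP//B3LYP-D3(BJ)/def2-SVP in the gas phase and the energies are given in electronic energy, unless something else is named; a barrier is counted from the separated molecules. The step as a whole has a reaction energy in electronic energy between the separate, relaxed molecules of the two sides at ωB97M-V/def2-TZVP//B3LYP-D3(BJ)/def2-SVP in the gas phase that comes to -26.0 kcal/mol. At the geometry level I can split the climb into its parts: the 40.3 kcal/mol of electronic energy to distort partner A, the 3.8 kcal/mol of electronic energy to distort partner B and the electronic interaction energy of -29.8 kcal/mol between them add up to the barrier of 14.3 kcal/mol in electronic energy above the separated molecules at B3LYP-D3(BJ)/def2-SVP in the gas phase. The refined energy leaves me with a barrier of 27.9 kcal/mol in electronic energy above the separated molecules at ωB97M-V/def2-TZVP//B3LYP-D3(BJ)/def2-SVP in the gas phase. On the height, the blind forecast of 32.0 kcal/mol for the barrier in electronic energy above the separated molecules at ωB97M-V/def2-TZVP//B3LYP-D3(BJ)/def2-SVP in the gas phase came out 4.1 kcal/mol too high.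

One question is left. How far along is the saddle point? I need a measure for that: by bond order is meant the Wiberg bond order in the IAO basis, by charge the IAO charge, at B3LYP-D3(BJ)/def2-SVP. The two new bonds carry a bond order of 0.37 for H9-N3 at the transition state and a bond order of 0.47 for H8-N6. The two old bonds keep a bond order of 0.54 for C9-H9 and a bond order of 0.43 for O8-H8. The ring's two heavy-atom bonds show a bond order of 1.24 for C9-O8 and a bond order of 1.48 for N3-N6. Counted as progress, on average the four forming and breaking bonds stand at 43% of their change in bond order. The computed structure also has a synchronicity of 0.97 at the transition state. Regarding its place on the path, the blind forecast that the transition state would be central holds: the saddle point is central.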